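What do the drawn structures actually put on the reacting atoms, before anything else is claimed? The step as drawn is `O[C@@H](c1ccc(-c2nn(Cc3ccccc3)c3ccccc23)o1)[C:7]#[CH:8].C1CCC([N:5]=[N+:9]=[N-:6])CC1>>O[C@@H](c1ccc(-c2nn(Cc3ccccc3)c3ccccc23)o1)[c:7]1[cH:8][n:5](C2CCCCC2)[n:9][n:6]1`. As drawn, the step is a cycloaddition of an azide to a terminal alkyne that gives the 1,4-triazole. C8 is the terminal alkyne carbon and bears hydrogen. C7, its neighbour, bears a carbon that carries a hydroxyl group and a furan ring, and the furan in turn carries an indazole with a benzyl group on nitrogen. On the azide, N5 bears the cyclohexyl ring, N9 sits in the middle, and N6 is the terminal nitrogen with nothing else on it. The product shows what has to change: C8-N5 forms and C7-N6 forms, which closes the triazole ring. In the reactants C8-C7 is drawn as a triple bond, and N5-N9 and N9-N6 as double bonds. None of that says what the saddle point looks like. The source of the structures and energies is a neural network potential named OrbMol v2. The potential approximates ωB97M-V/def2-TZVPD. Geometries and energies both carry a correction from a small network taught on related steps at the potential's target DFT level.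

For the questions ahead, GFN2-xTB provided charges and Wiberg bond orders. What has to be known? Which new bond is the shorter one at the saddle point? C7-N6 at the saddle, 2.17 Å, is longer than C8-N5, 2.12 Å. Do the bond orders separate the new bonds? The saddle point has a bond order of 0.26 for C8-N5 in the transition structure and a bond order of 0.26 for C7-N6. What remains of the multiple bonds drawn in the reactants? The same structure has a bond order of 2.60 for C8-C7 at the transition state, a bond order of 1.48 for N5-N9 and a bond order of 2.07 for N9-N6. What do the new bonds look like once the ring is complete? The optimised product has C8-N5 at 1.35 Å at the path's end and C7-N6 measuring 1.35 Å at the end of the path.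

Only the energies remain, and a sceptic asks where they come from. Before any height is named, counting starts at the complex of both partners, in gas-phase electronic energy. How high is the step? The reactants face a barrier of 23.5 kcal/mol. And where does it finish? The step closes with a -72.1 kcal/mol reaction energy between the minima at either end. Just one starting conformer and arrangement of the partners was followed.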